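Which bonds, by their atom labels, have to be made and broken in `C[C:1](=[CH2:8])[N-:5][N+:3]#[C:4]C>>C[C:1]1=[N:5][N:3]=[C:4](C)[CH2:8]1`?

The step drawn here, read from left to right, is a 1,5-electrocyclisation of an N-vinyl nitrile imine.

C4-C8 is the new bond on the product side, and it joins the two ends of the chain. No connection between two atoms is gone. Elsewhere the drawing shows changes of multiplicity: C1-C8 drops to a single bond, N5-C1 rises to a double bond, and C4-N3 drops to a double bond.

What is the molecule on each side? The reactant is an open chain of five atoms, running C8, C1, N5, N3, C4, with a formal negative charge on N5 and a formal positive charge on N3. The product is a single ring of five atoms, two of them neighbouring nitrogens, and it carries no formal charges.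

What sits at the atoms of the new bond? C4 carries a methyl group. C8 is a methylene end with two hydrogens and no substituent. The other methyl group stands on C1, the atom next to that end.

Everything here is at B3LYP-D3(BJ)/def2-SVP in the gas phase, the geometries and harmonic frequencies too; both reaction energies are taken between the reactant and the product, each at its lowest located minimum, the reactant side's energy being taken off the product side's; in this class one molecule becomes another; 298.15 K, every species an ideal gas at 1 atm.

This step's reaction energy: -39.9 kcal/mol in electronic energy, -36.4 kcal/mol in free energy; the correction is +3.5 kcal/mol.

This correction is made of +0.5 kcal/mol in zero-point energy and thermal enthalpy and +3.0 kcal/mol in the entropy term.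

Over all 14,077 computed steps in which one molecule becomes another, whatever their class, none larger than 26 non-hydrogen atoms, the corrections have their median at 0.0 kcal/mol; -1.7 kcal/mol to +2.8 kcal/mol holds four in five; a step of an unknown class can go by its electronic reaction energy alone, give or take 2.8 kcal/mol.

For the 133 steps counted in this class alone the correction has a median of +3.5 kcal/mol and spans +2.4 kcal/mol to +4.0 kcal/mol in four cases of five; this step's own correction lies inside that range.

On a further step of the class the estimate of the reaction energy in free energy is its electronic reaction energy plus 3.5 kcal/mol, give or take 1.1 kcal/mol, as far as that range reaches from the median; a margin here is on the correction alone, not on the reaction energy's own accuracy.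

Worked on this step, the rule by the count of molecules keeps -39.9 kcal/mol; computed: -36.4 kcal/mol; 3.5 kcal/mol apart, outside the count's margin of 2.8 kcal/mol.

With the class's median, -39.9 kcal/mol plus 3.5 kcal/mol, the estimate for this step, -36.4 kcal/mol, meets the computed value to the tenth; the nearer estimate is the class's. B3LYP-D3(BJ)/def2-SVP puts this step's electronic reaction energy too high: on the same geometries ωB97M-V/def2-TZVP gives -50.8 kcal/mol.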